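What could the forecaster see? The structures, the bonds that change, the level and the medium. What could it not see? Any number from the calculation, from an energy down to a single length. So begin where it began, with the drawn molecules.

As drawn, from left to right, this step is a [2+2] cycloaddition of two ketenes to a cyclobutane-1,3-dione.

Partner A is `CC[CH:3]=[C:8]=O`, which bears C3 and C8, and partner B is `O=[C:1]=[CH:7]Cl`, which bears C1 and C7.

Read the labels with me. C3 carries the ethyl group and is doubly bonded to C8, which carries an oxygen. In the other molecule, C7 carries the chlorine and is doubly bonded to C1, which carries the second oxygen. Two bonds form, C3-C1 and C8-C7, while C3-C8 and C7-C1 each drop to a single bond. The product as drawn holds a four-membered ring.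

Now follow the forecaster's reasoning. The forecaster assumed that each ketene would have an electron-rich terminal carbon and an electron-poor central carbon. It reasoned that the ethyl group would feed electron density into C3 and that the chlorine would draw it away from C1. To the forecaster, C3 would then be the best nucleophilic site and C1 the most electrophilic central carbon. The forecaster expected the two new bonds to be very unequal at the transition state. The forecaster pictured C3-C1 as an ordinary partial carbon-carbon bond and C8-C7 as a contact that would still be long. How high would the barrier be? The forecaster argued that the push and pull of the two substituents should ease the climb, and it judged that reorganising two cumulated systems would still cost energy. The forecaster concluded that the transition state should be early because the second bond would only be starting to close and the ketene units would keep their cumulated character.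

Now open the calculation. The level is B3LYP-D3(BJ)/def2-SVP in the gas phase and the energies are given in electronic energy, unless something else is named; a barrier is counted from the separated molecules. Take the two ends of the step: between them stands a -32.4 kcal/mol reaction energy in electronic energy between the separate, relaxed molecules of the two sides at B3LYP-D3(BJ)/def2-SVP in the gas phase.

Where do the frontier orbitals lie? Partner A has the HOMO of partner A at -6.3 eV and the LUMO of partner A at -1.0 eV. Partner B has the HOMO of partner B at -6.6 eV and the LUMO of partner B at -2.2 eV. Which pairing is the closer one? The gap from the HOMO of partner A to the LUMO of partner B, 4.1 eV, is smaller than the gap from the HOMO of partner B to the LUMO of partner A, 5.6 eV.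

What does reaching the transition state cost each molecule? The electronic distortion energy of partner B at B3LYP-D3(BJ)/def2-SVP in the gas phase, 26.8 kcal/mol, is larger than that of partner A, 10.5 kcal/mol. Now bring the distorted molecules into contact, and you can see the whole balance of the climb. The 10.5 kcal/mol of electronic energy to distort partner A, the 26.8 kcal/mol of electronic energy to distort partner B and the electronic interaction energy of -30.2 kcal/mol between them add up to the barrier of 7.1 kcal/mol in electronic energy above the separated molecules at B3LYP-D3(BJ)/def2-SVP in the gas phase. The blind forecast of 22.0 kcal/mol for the barrier in electronic energy above the separated molecules at B3LYP-D3(BJ)/def2-SVP in the gas phase came out 14.9 kcal/mol too high.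

Next, measure the new bonds against their finished forms. Start with C3-C1: the calculation has C3-C1 at 1.54 Å at the product end of the path, and the optimised saddle structure shows C3-C1 at 1.71 Å at the transition state. The forecast of 1.90 Å for C3-C1 came out 0.19 Å too long. For the other new bond, the path ends with C8-C7 at 1.55 Å at the product end of the path, and the transition state shows C8-C7 at 2.70 Å at the transition state. The forecast of 2.60 Å for C8-C7 came out 0.10 Å too short, which counts as a hit.

Lengths are one measure, and electrons give you another. The charges are IAO charges and the bond orders are of Wiberg's kind, in the IAO basis. Take the two ends of the new bond C3-C1. On C3 the path opens with a charge of -0.35 e on C3 at the reactant end of the path and then shows a charge of -0.22 e on C3 at the transition state. On C1 it opens with a charge of 0.42 e on C1 at the reactant end of the path and then shows a charge of 0.30 e on C1 at the transition state.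

How far have the bonds moved? The two new bonds show a bond order of 0.65 for C3-C1 and a bond order of 0.12 for C8-C7. The two bonds drawn double in the ketenes show a bond order of 1.24 for C3-C8 and a bond order of 1.44 for C7-C1. C3-C1 stands at 70% of its change in bond order, and C8-C7 stands at 13% of its change in bond order. The two forming bonds have made 41% of their change in bond order on average.

And the position on the path? The blind forecast that the transition state would be early does not hold: the transition state is central.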